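In `CN1[CH2:8][CH:1]=[C:6](C2OCCO2)[CH2:7]1>>Cn1[cH:8][cH:1][c:6](C2OCCO2)[cH:7]1.[H][H]`, one bond has to be made and two have to be broken: H8-H7 forms, while C8-H8 and C7-H7 break. Three further bonds change their order in the same step. Written with alternating bonds, the product ring has double bonds at C8-C1 and C6-C7 and a single bond at C1-C6, so C8-C1 and C6-C7 each rise to a double bond and C1-C6 drops to a single bond.

The reactant is a dihydropyrrole: a five-membered ring made of the nitrogen and the four carbons C8, C1, C6 and C7, with a methyl group on the nitrogen. C8 and C7 are the two methylene carbons, both bonded to the nitrogen, and each holds one of the two hydrogens that leave. C8 is joined to C1 and C7 to C6, and C1-C6 is the double bond between them. C1 bears a hydrogen, whereas C6 bears the dioxolane ring, whose bonds stay as drawn on both sides of the reaction. The two halves of the ring therefore differ: C7 adjoins the substituted carbon C6, and C8 adjoins C1.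

Three electron pairs are reassigned: the pairs of C8-H8 and C7-H7 and the second pair of the double bond C1-C6 end up in H8-H7, C8-C1 and C6-C7. Each of C8 and C7 goes from four neighbours to three, the number that C1 and C6 have throughout. The nitrogen keeps its three neighbours. One molecule goes in and two come out: the pyrrole `Cn1ccc(C2OCCO2)c1`, still carrying the dioxolane ring and the methyl group, and molecular hydrogen, `[H][H]`. The question now is how high the saddle point of this step lies.

Each number in a solvent rests on single points at the gas-phase geometries, in electronic energy at B3LYP-D3(BJ)/def2-SVP, and is set against the gas phase; the barrier is counted from the minimum at the reactant end of the path; up to 0.5 kcal/mol counts as about the same. The calculation finds a barrier of 46.5 kcal/mol in the gas phase. With the conductor-like model, acetonitrile lowers the barrier by 1.5 kcal/mol; toluene lowers it by 0.8 kcal/mol. With SMD, acetonitrile lowers the barrier by 1.3 kcal/mol; toluene lowers it by 0.4 kcal/mol: the second counts as about the same as in the gas phase. Which of the two continuum models is used, the conductor-like one or SMD, moves the barrier by no more than 0.5 kcal/mol for either solvent. By charge is meant the IAO charge. The named atoms are the ring carbons C1, C8, C6 and C7 and the hydrogens H7 and H8: at them H8-H7 forms, C8-H8 and C7-H7 break, C8-C1 and C6-C7 rise to double bonds, and C1-C6 drops to a single bond. Signs aside, the named atoms bear 0.22 e less charge at the transition state than at the reactant end of the path. In every 100 steps computed alike whose named atoms bear over 0.10 e less charge, signs aside, at the transition state, acetonitrile in the conductor-like model lowers the barrier in 31, raises it in 33 and leaves it about the same in 36: this step belongs to the 31 with the lower barrier; in SMD acetonitrile lowers this step's barrier.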